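On seeing `O(c1ccc2cc(c[n:3]c2n1)C(N[C@H]1CC[C@H](C(C)(O)C)CC1)=O)C.c1c([CH2:2][Br:5])ccc(F)c1>>c1(c[n+:3](c2c(c1)ccc(OC)n2)[CH2:2]c1ccc(F)cc1)C(N[C@H]1CC[C@H](C(C)(C)O)CC1)=O.[Br-:5]`, the forecaster reasoned that N3 would attack C2 from the rear with its in-plane lone pair. The step is a substitution of halide by the ring nitrogen of a pyridine-type ring. Reading the drawing for my own notes: the left side has the substrate, a bicyclic heteroarene carrying a methoxy group and a carboxamide, and the fluorobenzyl bromide, with C2 a methylene group bonded to Br5 and to the fluorinated ring. Both are neutral as drawn. On the right N3 bears a positive charge and is bonded to C2, and Br5 stands alone as bromide. So N3-C2 forms and C2-Br5 breaks, and these are the two bonds to watch.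

The forecaster expected bromide to leave along a nearly collinear axis while C2 flattened. It reasoned that two neutral partners turning into a cation and an anion should raise the barrier, with nothing around to stabilise that charge separation. It argued that the benzylic position should lower the barrier, because the attached ring would conjugate with the p-type orbital at C2. It judged N3 a relatively poor nucleophile, because the second ring nitrogen and the carboxamide group would withdraw electron density from it. It concluded that these effects should net out to one figure for the barrier. It reasoned that a good leaving group at a benzylic carbon should give a strongly stretched carbon-bromine bond. It expected the forming N3-C2 bond to stay clearly longer than its length in the product.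

Now the calculation. The neural network potential OrbMol v2 gave the coordinates and energies. Counting starts at the complex of both partners, with gas-phase electronic energy, if nothing else is said. How high is the saddle point? The step comes out with a barrier that comes to 28.9 kcal/mol. The blind guess of 23.0 kcal/mol for the barrier ended up 5.9 kcal/mol too low. The path was followed from one starting conformer.

Next, the look of the saddle point. GFN2-xTB provided both the charges and the Wiberg bond orders. The two changing bonds stand at an N3-C2 bond order of 0.39 in the transition state and a C2-Br5 bond order of 0.40. At the attacked carbon the geometry has N3-C2-Br5 at 164° at the saddle point. Between the two partners, the substrate has given up charge at the transition state, and the fluorobenzyl bromide has taken up charge at the transition state.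

Now the distances, with the forming bond in view: the computed saddle point shows N3-C2 of length 1.94 Å in the transition state, next to an N3-C2 distance of 1.49 Å at the path's end. The blind forecast of 2.05 Å for N3-C2 in the transition state came out 0.11 Å too long. For the breaking bond, the reactant side has C2-Br5 of length 1.96 Å at the path's reactant end, and the saddle point has C2-Br5 measuring 2.60 Å at the transition state. The forecast of 2.50 Å for C2-Br5 lay 0.10 Å too short. The potential stands in for ωB97M-V/def2-TZVPD.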